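In the reactant `C=C[C:4](=O)[CH:3](C)[N:1]=[O:2]` the carbon C3 carries four different things: a hydrogen, a methyl group, the nitroso nitrogen N1 and the carbonyl carbon C4. N1 is doubly bonded to the oxygen O2 and has no other partner than C3. C4 is the carbon of a ketone whose other side is a vinyl group. In the product `C=C[C:4](=O)/[N+:1]([O-:2])=[CH:3]/C` the acyl carbon C4 sits on nitrogen, N1 bears a formal positive charge and O2 a formal negative one, and the methyl group still stands on C3. Two bonds to C4 are exchanged. The bond C4-N1 forms. The bond C3-C4 breaks. The bond C3-N1 rises to a double bond, and N1-O2 drops to a single bond. C3, C4 and N1 are the three atoms among which the acyl group moves, and at the transition state the reacting atoms form a ring of three atoms.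

From the structures alone, the forecaster reasoned that the lone pair on the nitroso nitrogen would reach toward the carbonyl carbon. The forecaster pictured a bridged arrangement in which the migrating carbon would be bound to both neighbours for a moment. It reasoned that the carbonyl oxygen could take up the excess electron density. The old carbon-carbon bond was expected to lengthen only once the new carbon-nitrogen bond had formed, so the forecaster expected a stage of bond making and then a stage of bond cleavage. The forecaster judged that the transition state should lie near the middle of the path, since it expected a product-favoured step together with much reorganisation. The barrier was expected to be raised by the three-membered arrangement and by the lost conjugation of the carbonyl group with the vinyl group.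

Two conventions come before the numbers: charges are IAO charges and bond orders are Wiberg bond orders in the IAO basis; and energies are given in electronic energy at B3LYP-D3(BJ)/def2-SVP in the gas phase, unless something else is named, and a barrier is counted from the minimum at the reactant end of the path. The place to look at near the reactant end is the triangle of C3, C4 and N1, with the distance from the acyl carbon to nitrogen set beside the bond that still ties it to C3. 3% into the stretch of the path in which the bonds change, the electronic energy at B3LYP-D3(BJ)/def2-SVP in the gas phase stands at 11.9 kcal/mol above the minimum at the reactant end of the path; C4-N1 is 2.21 Å long (bond order 0.05), C3-C4 is 1.60 Å long (0.86). The next question is where the top of the path stands. The transition state lies at 41% of the stretch of the path in which the bonds change. The climb to that point comes out as a 28.9 kcal/mol barrier in electronic energy above the minimum at the reactant end of the path at B3LYP-D3(BJ)/def2-SVP in the gas phase. On the same geometries the second method gives a 34.1 kcal/mol barrier in electronic energy above the minimum at the reactant end of the path at ωB97M-V/def2-TZVP//B3LYP-D3(BJ)/def2-SVP in the gas phase. For the height, the blind forecast of 31.0 kcal/mol for the barrier in electronic energy above the minimum at the reactant end of the path at B3LYP-D3(BJ)/def2-SVP in the gas phase lies 2.1 kcal/mol over the calculated value. As to the place of the saddle point, the blind forecast that the transition state would be central holds: judged by how far the bond changes have come, the transition state is central.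

How do the two bonds to C4 share the path? C3-C4 reaches half of its change at 35% of the stretch of the path in which the bonds change, and C4-N1 reaches half of its change at 48% of that stretch. Turning to the sequence: the blind forecast that C4-N1 would change before C3-C4 along the path is one that the numbers lean against: they put C3-C4 ahead, though not by enough on every measure for a firm call. The forecast that the path would run in two stages does not hold: the path runs in one stage. Beyond the top, the same triangle is worth a look again, now with the acyl carbon on its way to nitrogen. 74% into the stretch of the path in which the bonds change, the electronic energy at B3LYP-D3(BJ)/def2-SVP in the gas phase stands at 14.9 kcal/mol above the minimum at the reactant end of the path; C4-N1 is 1.63 Å long (bond order 0.72), C3-C4 is 2.20 Å long (0.10).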